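Student: What happens to the cyclobutanone in this step, and how high is its barrier?

Tutor: Take the drawing as it stands: `CC[C:8]1(C)[CH2:2][C:6](=O)[CH2:3]1>>CC[C:8](C)=[CH2:3].O=[C:6]=[CH2:2]`. The reactant `CC[C:8]1(C)[CH2:2][C:6](=O)[CH2:3]1` is a four-membered ring of C8, C2, C6 and C3. C8 bears an ethyl group and a methyl group, C6 is the carbonyl carbon with its oxygen, and C2 and C3 are the two methylene groups that link C8 to C6. The step drawn here, read from left to right, is a [2+2] cycloreversion of a cyclobutanone to a ketene and an alkene. Two ring bonds break, C2-C8 and C3-C6, and these two lie opposite each other in the ring. One molecule gives two. C2-C6 rises to a double bond in the ketene `[CH2:2]=[C:6]=O`, where C2 is a methylene end and C6 bears the oxygen. C8-C3 rises to a double bond in the alkene `[CH2:3]=[C:8](C)CC`, where C3 is a methylene end and C8 bears the two alkyl groups.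

The two barriers are taken from the reactant at its lowest located minimum; one level serves throughout, B3LYP-D3(BJ)/def2-SVP, for geometries and harmonic frequencies too; free energies are for an ideal gas at 1 atm, 298.15 K; in this class one molecule passes through the saddle point. Three terms lead from the electronic barrier to the free energy of activation: zero-point energy, thermal enthalpy, and minus the temperature times the entropy, each as a change. The correction of -1.8 kcal/mol carries this step's electronic barrier, 44.2 kcal/mol, to the barrier in free energy, 42.4 kcal/mol. Taken alone the entropy term amounts to -0.1 kcal/mol; with one molecule, translation is kept and rotation nearly so, and what changes is vibration. Four in five of 53 counted steps of the class show a correction from -2.7 kcal/mol to -1.4 kcal/mol, median -1.9 kcal/mol; this step's correction lies inside that range. An estimate for a further step of the class: its electronic barrier with 1.9 kcal/mol taken off, give or take 0.8 kcal/mol; at least four counted steps in five bear that out. Applied here the rule yields 42.3 kcal/mol, the calculation 42.4 kcal/mol; that leaves 0.1 kcal/mol, which is inside the margin.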